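How high is the barrier to turning the amide in this molecule about its central link? Start with the drawing.

`[NH:5]([C:4]([C@@H:2]1[NH:6]c2c(CC1)cccc2)=[O:7])[c:3]1[cH:8]cccc1C(F)(F)F`

The moving part is C4-N5, which joins the carbonyl carbon C4 to the nitrogen N5. That nitrogen carries H5 and an aromatic ring through C3, and the ring bears a trifluoromethyl group on the carbon next to C3. No bond forms or breaks: this is a rotation around the bond from carbon to nitrogen in an N-aryl amide. On the far side of the carbonyl, C4 is bonded to C2, a ring carbon that sits beside the ring nitrogen N6, and that saturated ring is fused to a benzene ring. The energies and coordinates rest on OrbMol v2, a neural network potential.

The forecaster had a note on the starting form, the drawing and the kind of step, and no number. It took the start for the usual arrangement of a secondary amide, with C3 on the side of O7 and H5 pointing toward C2, where H5 sat near N6 and the fluorines, while N6 could offer its own hydrogen to O7. The end looked like the less favoured form, with the aryl ring pushed against the branched carbon C2 and its ring system and the contacts to H5 lost, although the ortho group had already turned the ring out of the amide plane and could let it go edge-on to ease the clash. It put the end above the start by somewhat more than in a simple amide, on account of the branching at C2. For the barrier it reasoned that the main cost was breaking the overlap between the nitrogen lone pair and the carbonyl, and it began from a plain secondary amide in the gas phase. The electron-poor aryl ring competed weakly for that lone pair and ortho crowding unsettled the planar start, both pulling the barrier down, while losing the hydrogen contacts pushed it up a little. At the saddle point it pictured C4-N5 giving up its double-bond character and stretching toward a single bond between an amide carbon and a pyramidal nitrogen.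

The zero is the starting minimum, in gas-phase electronic energy, save where noted. The path climbs to a saddle point 16.0 kcal/mol above the start in electronic energy. The path was followed from one initial conformer. With thermal terms added, the figure becomes 15.9 kcal/mol as the free energy of activation at 298 K and one atmosphere (low modes after Grimme). The end lies 5.3 kcal/mol above the start in electronic energy, and in free energy at 298 K the end lies at 5.2 kcal/mol against the start. That leaves 10.7 kcal/mol in electronic energy for the reverse step. Only one of the two paths over the top was calculated.

Now the shape along the way. The side of O7 is held by C3 in the first minimum and by H5 in the second minimum. At the transition state both groups on N5 lean away from O7, one on each face of the carbonyl plane. The torsion angle O7-C4-N5-H5 runs from about 175° in the first minimum to 104° at the saddle and to about 5° in the second minimum. C4-N5 is 1.44 Å in the transition state, against 1.36 Å in the first minimum and 1.37 Å in the second minimum, and the angle sum at N5 reads about 350° at the saddle, against 360° in the first minimum and 360° in the second minimum. In the first minimum C4-O7 is 1.22 Å, at the transition state 1.20 Å, in the second minimum 1.22 Å. C4-C2 stays at 1.54 Å throughout. The contact H5···N6 runs from 2.1 Å through 3.2 Å at the transition state to 3.9 Å. The group joined through N5-C3 turns as well, and the tilt about N5-C3, counted from flat, moves from about 20° through about 40° at the transition state to about 85°.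

OrbMol v2 imitates ωB97M-V with def2-TZVPD. Now the forecast stands against the calculation. For the barrier in electronic energy the forecast stood at 16.5 kcal/mol, 0.5 kcal/mol too high. For end minus start in electronic energy the guess was 4.5 kcal/mol, 0.8 kcal/mol too low. For the axis at the saddle point the guess, 1.44 Å, equals what was computed.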